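What can be read from the drawing alone, `CC[C:6]#[N+:1][CH2-:9].COC(=O)C[C:4](C)=[CH2:8]>>CC[C:6]1=[N:1][CH2:9][C@:4](C)(CC(=O)OC)[CH2:8]1`? The forecaster reasoned that the two molecules would join end to end and close a five-membered ring. As drawn, from left to right, this step is a 1,3-dipolar cycloaddition of a nitrile ylide to an alkene. To name the players, partner A is `[CH2-:9][N+:1]#[C:6]CC`, which bears N1, C6 and C9, and partner B is `[CH2:8]=[C:4](C)CC(=O)OC`, which bears C4 and C8. As drawn, C6-C8 and C9-C4 are the two bonds that form. C8 is a bare methylene end, while C4 carries a methyl group and the arm with the ester group.

From here the forecaster had to work with the structures and nothing else. The forecaster reasoned that a strongly exothermic addition should have an early transition state. It expected a saddle point that would resemble the separated partners. The forecaster argued that C6 could come close to the open methylene end. It expected the bond to C4 to stay the longer of the two because C4 would become a quaternary centre. The forecaster thought that the alkene had no activating group and that the load on C4 would push the barrier up. It expected the donor strength of partner A to hold the barrier down.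

Each of those claims can be tested, but what has to be known before anything else? There has to be a saddle point joining the two ends of the path. The optimised structure has a single imaginary frequency of 307i cm-1, and the path has a single stage.

So what separates the reacting atoms at that point? Take the bond to the methylene end, where the calculation puts C6-C8 measuring 2.41 Å at the transition state. The forecast of 2.25 Å for C6-C8 came out 0.16 Å too short. The bond into the substituted carbon needs the same test, and the computed structure has C9-C4 measuring 2.54 Å. The forecast of 2.70 Å for C9-C4 came out 0.16 Å too long. Which of the two gaps is the wider? C9-C4 at the transition state, 2.54 Å, is longer than C6-C8, 2.41 Å. A sceptic also wants a yardstick for these distances. For scale, the finished ring carries C6-C8 measuring 1.52 Å at the product end of the path and C9-C4 measuring 1.56 Å.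

Distance is one measure of a bond, and a second measure is needed. By bond order is meant the Wiberg bond order in the IAO basis, by charge the IAO charge, at B3LYP-D3(BJ)/def2-SVP. The two new links show a C6-C8 bond order of 0.24 at the transition state and a C9-C4 bond order of 0.21. Set against the ring, C6-C8 has covered 24% of the way to its product bond order, and C9-C4 has covered 22% of the way to its product bond order. On average the two forming bonds stand at 23% of their change in bond order. The blind forecast that the transition state would be early holds: the saddle point is early.

Do the two new bonds differ in progress? At the transition state, C6-C8 and C9-C4 are about equally far along, with a synchronicity of 0.96 at the transition state. What does the motion across the saddle point involve? C6-C8 makes up 33% of the stretching of the two forming bonds in the imaginary mode, and C9-C4 makes up 67% of the stretching of the two forming bonds in the imaginary mode. And what of the bonds that are giving way? Those links answer with a C8-C4 bond order of 1.66 at the transition state and a C9-N1 bond order of 1.44, while C6-N1, as drawn, drops from a triple to a double bond over the whole step.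

Geometry is settled, and the remaining question is the price of reaching it. Unless something else is named, barriers are counted from the complex of the two partners and given in electronic energy, in the gas phase, at ωB97M-V/def2-TZVP//B3LYP-D3(BJ)/def2-SVP. What does each molecule pay to take up its shape? Partner A needs 10.3 kcal/mol of electronic energy to distort partner A into its transition-state shape at B3LYP-D3(BJ)/def2-SVP in the gas phase. Partner B needs 5.4 kcal/mol of electronic energy to distort partner B into its transition-state shape at B3LYP-D3(BJ)/def2-SVP in the gas phase. What comes back from the contact between them? Against those costs stands an electronic interaction energy of -10.9 kcal/mol between the two distorted partners at the transition state at B3LYP-D3(BJ)/def2-SVP in the gas phase.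

How much does the whole step deliver once the ring is closed? The calculation arrives at a reaction energy of -73.7 kcal/mol in electronic energy between the minima at the two ends of the path at ωB97M-V/def2-TZVP//B3LYP-D3(BJ)/def2-SVP in the gas phase.

That leaves the height of the pass, and the starting point has to be named each time. Seen from the separated molecules, there is a barrier of 4.9 kcal/mol in electronic energy above the separated molecules at B3LYP-D3(BJ)/def2-SVP in the gas phase. Seen from the complex, the climb comes out as a barrier of 12.1 kcal/mol in electronic energy above the complex of the two partners at ωB97M-V/def2-TZVP//B3LYP-D3(BJ)/def2-SVP in the gas phase. The blind forecast of 13.0 kcal/mol for the barrier in electronic energy above the complex of the two partners at ωB97M-V/def2-TZVP//B3LYP-D3(BJ)/def2-SVP in the gas phase came out 0.9 kcal/mol too high, which counts as a hit.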